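`[CH3:5][OH:6].FC(F)C[CH:8]=[O:9]`

The carbonyl carbon C8 of each aldehyde in this series bears one hydrogen and one methylene group, and that methylene carries the group that varies. The partner of every aldehyde is methanol, `[CH3:5][OH:6]`, with H5 on its carbon C5 and H6 on its oxygen O6. On the aldehyde side, O9 is doubly bonded to C8. The difluoromethyl member has the aldehyde `O=CCC(F)F`, and its reaction, with labels on the reacting atoms, is `[CH3:5][OH:6].FC(F)C[CH:8]=[O:9]>>[CH2:5]=[O:6].FC(F)C[CH2:8][OH:9]`. The same labels serve the other three members.

Two new bonds arise in the same step: H5-C8 forms and H6-O9 forms. Two bonds go: H5-C5 breaks and O6-H6 breaks. C5-O6 rises to a double bond and C8-O9 drops to a single bond. Both hydrogens thus travel from the methanol to the carbonyl group of the aldehyde, H5 to its carbon and H6 to its oxygen. The methanol ends as formaldehyde, `C=O`, and the aldehyde ends as a primary alcohol, in the difluoromethyl member `OCCC(F)F`.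

The other three aldehydes are `[O:9]=[CH:8]Cc1cccc(F)c1` for the 3-fluorophenyl member, `[O:9]=[CH:8]Cc1ccncc1` for the 4-pyridyl member and `CC(C)OC[CH:8]=[O:9]` for the isopropoxy member. In every member the varied group is attached to the methylene, and the atom that joins it there stands two bonds from C8. The members divide by that joining atom. In the isopropoxy member it is an oxygen, bonded in turn to a carbon that bears two methyl groups. In the other three it is a carbon. The difluoromethyl member has a saturated carbon with two fluorines and one hydrogen on it. The 3-fluorophenyl and 4-pyridyl members have a carbon of a six-membered ring. In the 3-fluorophenyl member that ring is all carbon and bears a fluorine at the position meta to the methylene. In the 4-pyridyl member the ring holds a nitrogen para to the methylene. Each of the four groups thus carries fluorine, nitrogen or oxygen.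

From these structures alone, a forecast of the barriers would start at the carbonyl carbon. The forecaster reasoned that the barrier would depend on how readily C8 could accept a hydride. The forecaster assumed that the varied group could act only through induction and through-space polarization, since it could not conjugate with the carbonyl. A stronger electron pull should make C8 a better acceptor and should bring the barrier down. The forecaster judged that the two fluorines of the difluoromethyl group would exert the strongest purely inductive pull, so that member should have the lowest barrier. The isopropoxy member should come second, with its oxygen expected to withdraw substantially from its place on the methylene. The forecaster thought that this oxygen might also lend some polarization toward the incoming methanol. The two ring groups were expected to be weaker, and the forecaster reasoned that their nitrogen or fluorine would be diluted over the ring before reaching the methylene. The forecaster argued that the 4-pyridyl ring would withdraw more strongly than a ring with one meta fluorine. The 4-pyridyl member should then stand third, and the 3-fluorophenyl member should have the highest barrier.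

The barriers themselves need a convention for the energies. The level is ωB97M-V/def2-TZVP//B3LYP-D3(BJ)/def2-SVP in the gas phase and the energies are given in electronic energy, unless something else is named; a barrier is counted from the separated molecules. Concerning the sequence of the four aldehydes, the blind forecast that the barriers would rise in the order the difluoromethyl member, the isopropoxy member, the 4-pyridyl member and the 3-fluorophenyl member does not hold: in rising order of the barrier in electronic energy above the separated molecules at ωB97M-V/def2-TZVP//B3LYP-D3(BJ)/def2-SVP in the gas phase: the isopropoxy member, 28.4 kcal/mol; the 4-pyridyl member, 29.6 kcal/mol, and the 3-fluorophenyl member, 29.7 kcal/mol, and the difluoromethyl member, 30.0 kcal/mol, about the same. Across the four, the calculation finds a range of 1.6 kcal/mol between the lowest and the highest value of the barrier in electronic energy above the separated molecules at ωB97M-V/def2-TZVP//B3LYP-D3(BJ)/def2-SVP in the gas phase in the series.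

Which other quantity changes from one member to the next? The first candidate is the energy of the overall exchange between methanol and each aldehyde. In rising order of the reaction energy in electronic energy between the separate, relaxed molecules of the two sides at ωB97M-V/def2-TZVP//B3LYP-D3(BJ)/def2-SVP in the gas phase: the isopropoxy member, 0.9 kcal/mol; the difluoromethyl member, 2.8 kcal/mol, and the 4-pyridyl member, 2.9 kcal/mol, and the 3-fluorophenyl member, 3.1 kcal/mol, about the same.

The second candidate is the state of the four bonds to H5 and H6 at the transition state. By bond order is meant the Wiberg bond order in the IAO basis, at B3LYP-D3(BJ)/def2-SVP. The transition state is central in all four members. The optimised geometries place H5-C8 at 1.34 Å and H6-O9 at 1.19 Å and H5-C5 at 1.34 Å and O6-H6 at 1.19 Å at the transition state of the difluoromethyl member, and H5-C8 at 1.34 Å and H6-O9 at 1.17 Å and H5-C5 at 1.35 Å and O6-H6 at 1.21 Å at the transition state of the 3-fluorophenyl member. The same four distances come to H5-C8 at 1.34 Å and H6-O9 at 1.18 Å and H5-C5 at 1.35 Å and O6-H6 at 1.21 Å at the transition state of the 4-pyridyl member, then H5-C8 at 1.34 Å and H6-O9 at 1.18 Å and H5-C5 at 1.34 Å and O6-H6 at 1.21 Å at the transition state of the isopropoxy member. The bond orders complete the account. H5-C8 has covered 49% of the way to its product bond order at the transition state of the difluoromethyl member, and H5-C5 has covered 51% of the way to its product bond order. H5-C8, H6-O9, H5-C5 and O6-H6 are about equally far along at the transition state of the difluoromethyl member. At the transition state of the 3-fluorophenyl member, H5-C8, H6-O9, H5-C5 and O6-H6 are about equally far along, and H5-C8, H6-O9, H5-C5 and O6-H6 are about equally far along at the transition state of the 4-pyridyl member. H5-C8, H6-O9, H5-C5 and O6-H6 are about equally far along at the transition state of the isopropoxy member.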